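`[O:5]=[CH2:1].C=[C:6](C)[CH:9](C)[NH2:3]`

What sits at the reacting atoms? On C9 you find a methyl group, a hydrogen and the amino group of N3, its neighbour C6 carries another methyl group and a double bond to a methylene end, and C1 is a carbonyl carbon with two hydrogens, all as drawn in `[O:5]=[CH2:1].C=[C:6](C)[CH:9](C)[NH2:3]>>[H]/[N:3]=[CH:9]\C.C=[C:6](C)[CH2:1][OH:5]`. The bonds that change in this step: a carbon-carbon bond forms, a hydrogen-oxygen bond forms, a carbon-carbon bond breaks, a hydrogen-nitrogen bond breaks, a carbon-nitrogen single bond becomes a double bond and a carbon-oxygen double bond becomes a single bond; the members of its class, steps that start from two molecules, drawn from a public data set and recomputed here, share this pattern. For the class it counts which bonds change and which of them share an atom, nothing else in the molecules; no member has more than 10 non-hydrogen atoms. Which molecules are these? One partner, `[CH2:1]=[O:5]`, is formaldehyde, with C1 doubly bonded to O5. The other, `C=[C:6](C)[CH:9](C)[NH2:3]`, is a primary amine with an alkene carbon, C6, right next to the amine carbon, C9; N3 bears two hydrogens, and H3 is one of them. Where does the carbon chain part? C6-C9 breaks and C1-C6 is the new bond, so the carbon of formaldehyde takes the place of C9 on C6. H3-N3 breaks and O5-H3 forms. C9-N3 rises to a double bond, and C1-O5 drops to a single bond. At the saddle point the reacting atoms C1, C6, C9, N3, H3 and O5 form a ring of six atoms. What comes out? You get `[H]/[N:3]=[CH:9]\C`, an imine in which N3 bears one hydrogen, and `C=[C:6](C)[CH2:1][OH:5]`, an alcohol in which C1 links C6 to the hydroxyl oxygen O5. Both barriers are electronic energies in the gas phase, counted from the separated molecules, on geometries from B3LYP-D3(BJ)/def2-SVP. +2.2 kcal/mol: by so much this step's barrier moves from M06-2X/def2-TZVP, 48.8 kcal/mol, to ωB97M-V/def2-TZVP, 51.0 kcal/mol. Its class, 98 steps computed alike, has a median of +1.6 kcal/mol for that change, with eight of ten from +0.6 kcal/mol to +2.7 kcal/mol: this step lies inside that span. Take the barrier at M06-2X/def2-TZVP of a next step computed alike and add the median of its class; the barrier at ωB97M-V/def2-TZVP should lie within 1.1 kcal/mol of that: the sum lay that near in eight of ten or more of the steps counted. This step's own two misses: 2.2 kcal/mol with nothing added, 0.6 kcal/mol with the median added (50.4 kcal/mol against 51.0 kcal/mol); the second is within the allowance. This step is itself among the 98 steps counted.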